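What do all four paths have in common? They start from the same two molecules, the diene `CO/[CH:5]=[CH:4]/[CH:1]=[CH2:9]` and the thioketone `C[C:2](c1ccco1)=[S:3]`. C5 carries the methoxy group and C9 is the methylene end of the diene. C2 carries a methyl group and a furan ring and is doubly bonded to S3. One of the four, drawn with its labels, is `CO/[CH:5]=[CH:4]/[CH:1]=[CH2:9].C[C:2](c1ccco1)=[S:3]>>CO[C@@H:5]1[CH:4]=[CH:1][CH2:9][S:3][C@:2]1(C)c1ccco1`. In each path C2-S3 drops to a single bond, C5-C4 and C1-C9 each drop to a single bond, and C4-C1 rises to a double bond. Two new bonds form and the product ring holds six atoms.

What has to be settled is where the new bonds go, and here the paths part. The path named endo sulfur at less-substituted end forms C9-S3 and C5-C2 and gives `CO[C@@H:5]1[CH:4]=[CH:1][CH2:9][S:3][C@:2]1(C)c1ccco1`. The path named exo sulfur at more-substituted end forms C9-C2 and C5-S3 and gives `CO[C@@H:5]1[CH:4]=[CH:1][CH2:9][C@@:2](C)(c2ccco2)[S:3]1`. Exo sulfur at less-substituted end also forms C9-S3 and C5-C2 and gives `CO[C@H:5]1[CH:4]=[CH:1][CH2:9][S:3][C@:2]1(C)c1ccco1`. Endo sulfur at more-substituted end also forms C9-C2 and C5-S3 and gives `CO[C@@H]1C=CC[C@](C)(c2ccco2)S1`. Call them, in this order, the first, second, third and fourth path. Paths that form the same bonds give products with the same connections, and the drawings differ at one stereocentre.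

A careful reader now needs answers to three questions. How far have the new bonds come at each transition state? How high is each barrier? Do the two new bonds keep pace with each other?

Progress needs a yardstick, and here bond orders are Wiberg bond orders in the IAO basis, at B3LYP-D3(BJ)/def2-SVP. At each transition state the reacting atoms form a ring of six atoms. What does the saddle point of the first path look like? It has lengths of 2.50 Å for C5-C2 and 2.16 Å for C9-S3 at the transition state of the endo sulfur at less-substituted end path, and on average the two forming bonds stand at 42% of their change in bond order. And the second path? Its optimised structure has lengths of 2.19 Å for C9-C2 and 2.59 Å for C5-S3 at the transition state of the exo sulfur at more-substituted end path, and on average the two forming bonds stand at 36% of their change in bond order. Turning to the third path, the calculation finds lengths of 2.56 Å for C5-C2 and 2.07 Å for C9-S3 at the transition state of the exo sulfur at less-substituted end path, and on average the two forming bonds stand at 46% of their change in bond order. The fourth path shows lengths of 2.19 Å for C9-C2 and 2.60 Å for C5-S3 at the transition state of the endo sulfur at more-substituted end path, and on average the two forming bonds stand at 34% of their change in bond order.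

Lengths are one thing, energies another. The next thing to know is the height of each saddle point. On this footing, unless something else is named, an energy here is an electronic energy at ωB97M-V/def2-TZVP on geometries from B3LYP-D3(BJ)/def2-SVP in the gas phase and a barrier is counted from the separated molecules. The first path has a barrier on the endo sulfur at less-substituted end path of 11.8 kcal/mol in electronic energy above the separated molecules at ωB97M-V/def2-TZVP//B3LYP-D3(BJ)/def2-SVP in the gas phase. The second path has a barrier on the exo sulfur at more-substituted end path of 13.1 kcal/mol in electronic energy above the separated molecules at ωB97M-V/def2-TZVP//B3LYP-D3(BJ)/def2-SVP in the gas phase. The third path comes to a barrier on the exo sulfur at less-substituted end path of 13.5 kcal/mol in electronic energy above the separated molecules at ωB97M-V/def2-TZVP//B3LYP-D3(BJ)/def2-SVP in the gas phase. The fourth path shows a barrier on the endo sulfur at more-substituted end path of 12.3 kcal/mol in electronic energy above the separated molecules at ωB97M-V/def2-TZVP//B3LYP-D3(BJ)/def2-SVP in the gas phase.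

How far apart do the first and the fourth path stand? The barrier in electronic energy above the separated molecules at ωB97M-V/def2-TZVP//B3LYP-D3(BJ)/def2-SVP in the gas phase of the endo sulfur at more-substituted end path and that of the endo sulfur at less-substituted end path lie 0.5 kcal/mol apart, which counts as about the same. The endo sulfur at less-substituted end path and the endo sulfur at more-substituted end path lie too close to name a winner. And the second path, set beside the first? Going from the exo sulfur at more-substituted end path to the endo sulfur at less-substituted end path lowers the barrier in electronic energy above the separated molecules at ωB97M-V/def2-TZVP//B3LYP-D3(BJ)/def2-SVP in the gas phase by 1.3 kcal/mol, from 13.1 kcal/mol to 11.8 kcal/mol. Does exchanging endo for exo count, with the bonds of the first path kept? Going from the endo sulfur at less-substituted end path to the exo sulfur at less-substituted end path raises the barrier in electronic energy above the separated molecules at ωB97M-V/def2-TZVP//B3LYP-D3(BJ)/def2-SVP in the gas phase by 1.7 kcal/mol, from 11.8 kcal/mol to 13.5 kcal/mol. Then the third and the fourth path: the barrier in electronic energy above the separated molecules at ωB97M-V/def2-TZVP//B3LYP-D3(BJ)/def2-SVP in the gas phase on the exo sulfur at less-substituted end path, 13.5 kcal/mol, is higher than that on the endo sulfur at more-substituted end path, 12.3 kcal/mol. The spread of the series comes to a range of 1.7 kcal/mol between the lowest and the highest value of the barrier in electronic energy above the separated molecules at ωB97M-V/def2-TZVP//B3LYP-D3(BJ)/def2-SVP in the gas phase in the series.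

What separates the saddle points themselves? Do the two new bonds keep pace? In rising order of the synchronicity at the transition state: the exo sulfur at less-substituted end path, 0.54; the endo sulfur at less-substituted end path, 0.60; the endo sulfur at more-substituted end path, 0.85, and the exo sulfur at more-substituted end path, 0.88, about the same. Which bond has come further on the two paths that form C9-S3 and C5-C2? C9-S3 is further along than C5-C2 at the transition state of the endo sulfur at less-substituted end path, and at the transition state of the exo sulfur at less-substituted end path, C9-S3 is further along than C5-C2. One question remains: where does each saddle point stand along its path? The transition state of the endo sulfur at less-substituted end path is central, and the transition state of the exo sulfur at more-substituted end path is early. For the remaining pair, the transition state of the exo sulfur at less-substituted end path is central, and the transition state of the endo sulfur at more-substituted end path is early.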